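`C[C:2](C)=[N+:3]=[N-:4].CC[C:8]#[C:5]C>>CC[C:8]1=[C:5](C)[N:4]=[N:3][C:2]1(C)C`

`C[C:2](C)=[N+:3]=[N-:4].C[C:5]#[C:8]C(F)(F)F>>C[C:2]1(C)[N:3]=[N:4][C:5](C)=[C:8]1C(F)(F)F`

As drawn, from left to right, either reaction is a 1,3-dipolar cycloaddition of a diazo compound to an alkyne.

In the ethyl member and the trifluoromethyl member alike, the diazo compound is the same molecule: the central nitrogen N3 is bonded to C2 and to the terminal nitrogen N4, and C2 carries two methyl groups. The formal positive charge stands on N3, the formal negative charge on N4. The other molecule in each case is an alkyne with its triple bond between C8 and C5, and C5 carries a methyl group in both. Two new bonds form, C2-C8 and N4-C5, and as drawn no bond breaks. C2-N3 drops to a single bond, and the triple bond C8-C5 becomes a double bond. The one group that is changed stands on C8: an ethyl group in the ethyl member, a trifluoromethyl group in the trifluoromethyl member. It is attached directly to an atom that takes up a new bond. Each product is a five-membered ring of C2, N3, N4, C5 and C8, with N3 and N4 joined by a double bond; C2 keeps its two methyl groups, C5 its methyl group and C8 the varied group.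

A gap is called only where it is larger than 1.0 kcal/mol; electronic energy and the gas phase apply to every barrier here; a barrier means, for both members, the height above the separated molecules; one set of geometries, from B3LYP-D3(BJ)/def2-SVP, serves both levels.

At M06-2X/def2-TZVP one finds a barrier of 17.5 kcal/mol for the ethyl member and of 9.9 kcal/mol for the trifluoromethyl member; the trifluoromethyl member's is the lower by 7.6 kcal/mol.

For the ethyl member the barrier at ωB97M-V/def2-TZVP is 15.4 kcal/mol, for the trifluoromethyl member it is 8.2 kcal/mol: the two lie 7.2 kcal/mol apart, and the trifluoromethyl member has the lower barrier.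

The barriers move by -2.1 kcal/mol for the ethyl member and by -1.7 kcal/mol for the trifluoromethyl member between M06-2X/def2-TZVP and ωB97M-V/def2-TZVP; the trifluoromethyl member's barrier less the ethyl member's makes a gap of -7.6 kcal/mol before the change and of -7.2 kcal/mol after, a move of 0.4 kcal/mol.

Taking the counted pairs of the class together, 412 pairs of 386 reactions, barriers move by 1.7 kcal/mol in the median, gaps by 0.2 kcal/mol, each taken without its sign; in eight of ten pairs the gap moves by 0.5 kcal/mol at most; where the gap is called at M06-2X/def2-TZVP, in 314 pairs, the order holds at ωB97M-V/def2-TZVP in 297, turns in none and is too close to call in 17; this pair is among those counted.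

For a further pair of this class, what the gap is at M06-2X/def2-TZVP serves as the estimate at ωB97M-V/def2-TZVP, and eight of ten stay within 0.5 kcal/mol of that; the barriers themselves move at least twice as far: 1.7 kcal/mol in the median against 0.2 kcal/mol; how true either level is lies outside these numbers.

This pair's gap moves by 0.4 kcal/mol, within the allowance of 0.5 kcal/mol; the trifluoromethyl member has the lower barrier at M06-2X/def2-TZVP and at ωB97M-V/def2-TZVP alike: the order holds.

How often such an estimate holds was counted on some computed cases of the class; for further cases it may hold less often.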